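Question: how high is the barrier for the ring closure between `[CH2:1]=[CH:8]/[CH:3]=[CH:7]\Cl` and `[CH2:4]=[C:5](CO)C(=O)OC`, and from which starting point and at which level is it counted?

Begin with the groups on the reacting atoms. In the four-carbon partner C7 carries the chlorine, while C1 is an unsubstituted methylene end. In the other partner C5 carries both the ester group and the hydroxymethyl group, and C4 is a plain methylene end. C1-C5 forms and C7-C4 forms, so a six-membered carbon ring closes. C8-C3 rises to a double bond. C1-C8 drops to a single bond, as does C3-C7, and C5-C4 drops to a single bond as well. The product is `COC(=O)[C@@]1(CO)CC=C[C@H](Cl)C1`.

The forecaster reasoned that the ester group should make its partner a better acceptor. It thought that the chlorine would leave the other partner roughly neutral or slightly deactivated. The forecaster judged that the two groups on C5 and the chlorine beside the new bond at C7 would cost energy, so it expected a barrier somewhat above that of a simple activated case. For the reaction energy the forecaster argued that trading two pi bonds for two sigma bonds should release much energy, and it expected the fully substituted carbon and the allylic chloride to take some of that back.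

Now the convention: barriers are counted from the separated molecules; unless something else is named they are given in electronic energy, in the gas phase, at ωB97M-V/def2-TZVP//B3LYP-D3(BJ)/def2-SVP. For the endo saddle point the calculation finds a barrier in electronic energy above the separated molecules at ωB97M-V/def2-TZVP//B3LYP-D3(BJ)/def2-SVP in the gas phase that comes to 23.9 kcal/mol. On this height, the blind forecast of 24.0 kcal/mol for the barrier in electronic energy above the separated molecules at ωB97M-V/def2-TZVP//B3LYP-D3(BJ)/def2-SVP in the gas phase was 0.1 kcal/mol too high, which counts as a hit. The blind forecast of -36.0 kcal/mol for the reaction energy in electronic energy between the separate, relaxed molecules of the two sides at ωB97M-V/def2-TZVP//B3LYP-D3(BJ)/def2-SVP in the gas phase was 10.4 kcal/mol too high.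

The starting point comes next. The two partners form a complex, and counting from it yields a barrier in electronic energy above the complex of the two partners at ωB97M-V/def2-TZVP//B3LYP-D3(BJ)/def2-SVP in the gas phase that comes to 24.6 kcal/mol. At the geometry's own level, counted from the complex of the two partners the barrier in electronic energy at B3LYP-D3(BJ)/def2-SVP in the gas phase is 4.5 kcal/mol higher than counted from the separated molecules. One caution: in a basis of this size each partner borrows the other's basis functions once the two are close, which lowers the complex and the transition state by a few kcal/mol against the separated molecules (basis-set superposition).

Finally the level of theory: on the geometries optimised at B3LYP-D3(BJ)/def2-SVP, the saddle point's and those of the minima on both sides, the barrier in electronic energy above the separated molecules in the gas phase comes to 14.5 kcal/mol at B3LYP-D3(BJ)/def2-SVP, 20.1 kcal/mol at M06-2X/6-311+G(d,p), 13.3 kcal/mol at PBE0-D3(BJ)/def2-SVP, 19.0 kcal/mol at PBE0-D3(BJ)/def2-TZVP and 23.9 kcal/mol at ωB97M-V/def2-TZVP.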